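What happens to the atoms in this step, and what correction does its reaction energy take?

Let's go slowly and read the drawing before anything else, paying most attention to the groups at the reacting atoms: `CC(=O)OCC[C:2][O:6]C.C[SiH3:9]>>CC(=O)OCC[C@@H:2]([O:6]C)[SiH2:9]C`. The step drawn here, read from left to right, is an insertion of a singlet carbene into the Si-H bond of a hydrosilane.

The left side holds two molecules, so take them one at a time. The carbene is `C[O:6][C:2]CCOC(C)=O`, and its reacting centre is C2, a carbon drawn with two bonds and no hydrogen. A methoxy group sits on C2 through O6. The second group on C2 is a chain of two methylene groups, and that chain ends at the oxygen of an acetate ester. Its partner is `C[SiH3:9]`, where the reacting atom is Si9. A methyl group sits on Si9, and H9 is one of the three hydrogens there.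

Now look at the right side, where one molecule stands: `C[O:6][C@H:2](CCOC(C)=O)[SiH2:9]C`. Two bonds are new in it, C2-Si9 and C2-H9, and both are at the carbene carbon. One bond is gone, Si9-H9. The two atoms it joined now stand on C2 and have no bond to each other. C2 is drawn with four bonds to four different substituents, which makes it a stereocentre.

The level is B3LYP-D3(BJ)/def2-SVP in the gas phase, for geometries and harmonic frequencies too; in this class two molecules become one; a reaction energy here is the product side's energy less the reactant side's, taken between the separate, relaxed molecules of the two sides. This step's reaction energy: -69.0 kcal/mol in electronic energy, -64.2 kcal/mol with zero-point energy; the correction is +4.8 kcal/mol. The correction is a change in zero-point energy, the energy that every vibration keeps even at absolute zero: two molecules end as one, so free motion has turned into further vibrations, and the product side holds more zero-point energy. Taking every class together, over 30,156 computed steps in which two molecules become one, none larger than 28 non-hydrogen atoms, the middle one of the corrections is +4.5 kcal/mol; four in five stay between +3.4 kcal/mol and +5.6 kcal/mol; where no class is known, the rule by the count of molecules serves: add 4.5 kcal/mol to the electronic reaction energy and keep a margin of 1.1 kcal/mol. That count is mostly of cycloadditions, though, and a whole class of any kind can lie outside its margin. Within the class, over 41 counted steps, the correction has its median at +5.0 kcal/mol; +4.6 kcal/mol to +5.6 kcal/mol holds four of five; this step's own correction lies inside that range. The reaction energy with zero-point energy of a further step of this class is estimated as its electronic reaction energy plus 5.0 kcal/mol, the margin being 0.6 kcal/mol, that range's farthest reach from its median, which covers at least four in five of the counted steps; a margin here is on the correction alone, not on the reaction energy's own accuracy. The rule by the count of molecules, worked on this step, gives -64.5 kcal/mol where the calculation has -64.2 kcal/mol: 0.3 kcal/mol apart, inside that rule's margin of 1.1 kcal/mol. The class's rule yields -69.0 kcal/mol plus 5.0 kcal/mol, that is -64.0 kcal/mol, and leaves 0.2 kcal/mol to the computed -64.2 kcal/mol: inside the class's margin of 0.6 kcal/mol; of the two the class's rule lands nearer.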